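Student: What happens, bond by bond, in `C[C-:3](C)[N+:6]#[CH:2].C/[N:1]=[CH:7]/CC(F)(F)F>>C[C:3]1(C)[N:6]=[CH:2][C@@H:7](CC(F)(F)F)[N:1]1C`, and how high is the barrier?

Tutor: Let us start with the bonds that have to be made. Two bonds form, C2-C7 and C3-N1, while C7-N1 drops to a single bond and C2-N6 drops from a triple to a double bond. Nothing is lost from either molecule: every atom of the two reactants is still there in the product.

Now read the two molecules. The ylide `[CH:2]#[N+:6][C-:3](C)C` has a chain of three atoms: C2, which carries one hydrogen, then N6, then C3, which carries two methyl groups. N6 bears the formal positive charge, C3 bears the formal negative charge, and a triple bond joins the nitrogen to the terminal carbon. The imine `C/[N:1]=[CH:7]/CC(F)(F)F` brings N1, which carries a methyl group, and C7, which carries one hydrogen and the trifluoroethyl chain; a double bond joins these two atoms.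

The product `C[N:1]1[C@H:7](CC(F)(F)F)[CH:2]=[N:6][C:3]1(C)C` holds a five-membered ring. Walking round that ring you pass C3, N6, C2, C7 and N1, and then you are back at C3. The ring keeps one carbon-nitrogen double bond, the two methyl groups stay on C3, and the trifluoroethyl chain stays on C7.

As drawn, from left to right, this step is a 1,3-dipolar cycloaddition of a nitrile ylide to an imine.

Before we walk along the path from the reactant end to the product end, we need two conventions. Unless something else is named, an energy here is an electronic energy at B3LYP-D3(BJ)/def2-SVP in the gas phase and a barrier is counted from the complex of the two partners. Likewise, bond orders are Wiberg bond orders in the IAO basis.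

Where does the transition state lie? The transition state lies at 37% of the stretch of the path in which the bonds change.

And how far have the two forming bonds come at that point? Early or late is judged here by the bond orders: on average the two forming bonds have come 27% of their way at the transition state (early under 40%, late over 60%), which makes it early; the place on the way, in per cent of the stretch, is a second measure.

How high does it stand? The climb comes out as a barrier of 8.2 kcal/mol above the complex of the two partners, in electronic energy at B3LYP-D3(BJ)/def2-SVP in the gas phase. Beside it stands a barrier of 9.5 kcal/mol above the complex of the two partners, in electronic energy at ωB97M-V/def2-TZVP//B3LYP-D3(BJ)/def2-SVP in the gas phase. The path has a single stage.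

Now look at the pair C2 and C7, and at the pair C3 and N1, the atoms that have to join. 50% into the stretch of the path in which the bonds change, the electronic energy at B3LYP-D3(BJ)/def2-SVP in the gas phase stands at 5.8 kcal/mol above the complex of the two partners; C2-C7 is 2.04 Å long (bond order 0.53), C3-N1 is 2.32 Å long (0.35).

Take C2-C7 and C3-N1 once more, the two contacts that close the ring. 97% into that stretch the energy stands at -36.1 kcal/mol; C2-C7 is 1.54 Å long (bond order 0.97), C3-N1 is 1.74 Å long (0.84).

At 97% of that stretch the path is not yet at its end: the energy there lies 17.2 kcal/mol above the minimum at the product end of the path. The step has a -53.3 kcal/mol reaction energy between the minima at the two ends of the path, in electronic energy at B3LYP-D3(BJ)/def2-SVP in the gas phase. For steps of this kind the more reliable ωB97M-V/def2-TZVP puts the reaction energy about 7 kcal/mol lower than B3LYP-D3(BJ)/def2-SVP does, which would make it about -60 kcal/mol for this step.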